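I start from the drawing: `C[C:1]([CH:5]=[CH2:8])=[CH2:7].CC(C)C(=O)[CH:6]=[CH2:3]>>CC(C)C(=O)[C@@H:6]1[CH2:8][CH:5]=[C:1](C)[CH2:7][CH2:3]1`.

Two bonds have to be made: C8-C6 and C7-C3. No bond has to break outright. C5-C1 rises to a double bond. C8-C5, C1-C7 and C6-C3 each drop to a single bond.

As drawn, from left to right, this step is a Diels-Alder reaction.

I sort the atoms by molecule. `[CH2:8]=[CH:5][C:1](=[CH2:7])C` brings C7, C1, C5 and C8, with a methyl group on C1. `[CH2:3]=[CH:6]C(=O)C(C)C` brings C6 and C3, with the carbonyl group on C6. The new ring of the product runs C6, C8, C5, C1, C7, C3 and back to C6. I count six atoms in that drawn ring.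

Now the geometries. They come from B3LYP-D3(BJ)/def2-SVP: the saddle point and the minima on both sides were optimised there. The saddle point has the reacting atoms in a ring of six atoms, and it is endo, with the carbonyl group s-cis to the C6-C3 double bond. Every other level I use is a single point on those geometries.

I put my questions plainly. How high is the barrier? What does each of the other levels give for this saddle point? What does the reaction energy come to? How large is each shift against the level of the geometry?

Before I write down any energy, I fix my footing: what follows is electronic energy at B3LYP-D3(BJ)/def2-SVP in the gas phase, with each barrier counted from the separated molecules, wherever nothing else is named.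

I begin the barriers with a 7.2 kcal/mol barrier above the separated molecules, in electronic energy at B3LYP-D3(BJ)/def2-SVP in the gas phase. My first single point carries a 17.6 kcal/mol barrier above the separated molecules, in electronic energy at B3LYP/def2-SVP//B3LYP-D3(BJ)/def2-SVP in the gas phase. The second one comes out with a 12.3 kcal/mol barrier above the separated molecules, in electronic energy at M06-2X/6-311+G(d,p)//B3LYP-D3(BJ)/def2-SVP in the gas phase. The third one comes out with a 14.8 kcal/mol barrier above the separated molecules, in electronic energy at ωB97X-D/def2-TZVP//B3LYP-D3(BJ)/def2-SVP in the gas phase.

Now I turn to the product side. I begin with a reaction energy that comes to -46.3 kcal/mol between the separate, relaxed molecules of the two sides, in electronic energy at B3LYP-D3(BJ)/def2-SVP in the gas phase. My first single point carries a reaction energy that comes to -39.1 kcal/mol between the separate, relaxed molecules of the two sides, in electronic energy at B3LYP/def2-SVP//B3LYP-D3(BJ)/def2-SVP in the gas phase. The second one comes out with a reaction energy that comes to -46.7 kcal/mol between the separate, relaxed molecules of the two sides, in electronic energy at M06-2X/6-311+G(d,p)//B3LYP-D3(BJ)/def2-SVP in the gas phase. The third one comes out with a reaction energy that comes to -47.4 kcal/mol between the separate, relaxed molecules of the two sides, in electronic energy at ωB97X-D/def2-TZVP//B3LYP-D3(BJ)/def2-SVP in the gas phase.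

That leaves the shifts in the barrier, taken in the same order. The dispersion term gets its own line: at B3LYP-D3(BJ)/def2-SVP, in electronic energy, the D3(BJ) dispersion term lowers the barrier, counted from the separated molecules, by 10.4 kcal/mol. I move to the next level: in electronic energy in the gas phase, the change from B3LYP-D3(BJ)/def2-SVP to M06-2X/6-311+G(d,p)//B3LYP-D3(BJ)/def2-SVP raises the barrier, counted from the separated molecules, by 5.1 kcal/mol. I close with the remaining level: in electronic energy in the gas phase, the change from B3LYP-D3(BJ)/def2-SVP to ωB97X-D/def2-TZVP//B3LYP-D3(BJ)/def2-SVP raises the barrier, counted from the separated molecules, by 7.6 kcal/mol.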